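`C[S@@:5](=[O:6])[S:2][CH2:9]c1cccc(Cl)c1`

A methyl group sits on the sulfinyl sulfur S5 of the reactant `C[S@@:5](=[O:6])[S:2][CH2:9]c1cccc(Cl)c1`, and a phenyl ring with a chlorine in the meta position sits on the methylene carbon C9. The whole step is drawn as `C[S@@:5](=[O:6])[S:2][CH2:9]c1cccc(Cl)c1>>C[S:5][OH:6].Clc1cccc([CH:9]=[S:2])c1`. The step drawn here, read from left to right, is a syn elimination of a thiosulfinate over five centres, giving a thiocarbonyl compound and a sulfenic acid. The left side is one molecule, in which the bond S2-S5 links the sulfinyl sulfur to the sulfur S2 on the methylene carbon. S5 is drawn as a stereocentre with a defined configuration, and the sulfinyl oxygen O6 stands on it. H9 is one of the two hydrogens on C9. The right side holds two molecules. One is the sulfenic acid `C[S:5][OH:6]`, in which O6 carries the former H9 as a hydroxyl group and S5 is drawn with no stereocentre. The other is the thiocarbonyl compound `[S:2]=[CH:9]c1cccc(Cl)c1`, with the chlorophenyl ring on C9. One bond is new: H9-O6 forms. Two bonds are gone: H9-C9 breaks and S2-S5 breaks. C9-S2 rises to a double bond, and S5-O6 drops to a single bond. At the transition state the reacting atoms H9, O6, S5, S2 and C9 form a ring of five atoms. A single level serves throughout, B3LYP-D3(BJ)/def2-SVP in the gas phase, for geometries and harmonic frequencies too; in this class one molecule becomes two; both reaction energies are differences between the separate, relaxed molecules of the two sides, product side less reactant side. In electronic energy the reaction energy is 13.6 kcal/mol, with zero-point energy 11.6 kcal/mol: this step's correction comes to -2.0 kcal/mol. Splitting one molecule into two turns some vibrations into free motion; each vibration holds zero-point energy even at absolute zero, and the product side carries less of that energy. Leaving the class aside and counting all 8,144 computed steps in which one molecule becomes two, none larger than 24 non-hydrogen atoms, the correction has a median of -3.8 kcal/mol, and four in five lie between -5.0 kcal/mol and -2.4 kcal/mol; for a step whose class is not counted, that gives: electronic reaction energy less 3.8 kcal/mol, margin 1.4 kcal/mol. In this one class 83 steps are counted: median correction -2.5 kcal/mol, four fifths of them between -2.8 kcal/mol and -2.0 kcal/mol; this step's own correction lies at the upper end of that range. On a further step of the class the estimate of the reaction energy with zero-point energy is its electronic reaction energy less 2.5 kcal/mol, give or take 0.5 kcal/mol, as far as that range reaches from the median; the margins told here describe the correction's spread, not the reaction energy's accuracy. This step by the coarser rule: 9.8 kcal/mol, against 11.6 kcal/mol from the calculation, a gap of 1.8 kcal/mol, outside that rule's margin of 1.4 kcal/mol. The class's rule yields 13.6 kcal/mol less 2.5 kcal/mol, that is 11.1 kcal/mol, and leaves 0.5 kcal/mol to the computed 11.6 kcal/mol: inside the class's margin of 0.5 kcal/mol; here the class's rule comes nearer.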